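Student: What happens to the atoms in this step, and how firm is the barrier height that comes with it?

Tutor: Take the labelled reaction as drawn: `O=[N+]([O-])c1cccc([C@:2]23[CH:9]=[CH:4][C@H:7]([CH:3]=[CH:6]2)[CH2:11][CH2:10]3)c1>>O=[N+]([O-])c1cccc(-[c:2]2[cH:9][cH:4][cH:7][cH:3][cH:6]2)c1.[CH2:11]=[CH2:10]`. As drawn, from left to right, this step is a retro-Diels-Alder loss of an alkene from a bicyclooctadiene to an arene.

Look at what sits on the reacting atoms. C2 is a bridgehead carbon with four carbon neighbours: C9, C6, C10 and one carbon of a benzene ring. That benzene ring carries a nitro group meta to C2, and the nitro group stands on none of the labelled atoms. The other bridgehead, C7, carries one hydrogen. Three bridges join C2 to C7. C9 and C4 make up one bridge, joined by a double bond. C6 and C3 make up the second, also joined by a double bond, and each of these four carbons carries one hydrogen. C10 and C11 make up the third bridge, and both are methylene carbons.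

Now the bonds. Two bonds break, C2-C10 and C7-C11, and these are the two links that tie the methylene bridge to the bridgeheads. C11-C10 rises to a double bond, and that pair of carbons leaves as ethene. The ring of C2, C9, C4, C7, C3 and C6 has six atoms as drawn and holds two double bonds. C2-C9, C2-C6, C4-C7 and C7-C3 each gain double-bond character. C9-C4 and C3-C6 are the two drawn double bonds, and they give up double-bond character to those neighbours. The new arene is a nitrobiphenyl: the six carbons now form a benzene ring, C2 bears the nitrophenyl ring and C7 its hydrogen.

Electronic energies in the gas phase, barriers from the reactant at its lowest located minimum; both levels on geometries from B3LYP-D3(BJ)/def2-SVP. From B3LYP-D3(BJ)/def2-SVP to B3LYP-D3(BJ)/def2-TZVP this step's barrier goes from 26.7 kcal/mol to 24.3 kcal/mol: by -2.4 kcal/mol. For that change the class's median is -2.5 kcal/mol over 112 steps computed alike; eight of ten lie between -2.8 kcal/mol and -2.1 kcal/mol; this step lies inside that span. Add the class's median to a barrier at B3LYP-D3(BJ)/def2-SVP: in eight of ten or more of these steps the sum lay within 0.4 kcal/mol of the barrier at B3LYP-D3(BJ)/def2-TZVP; on a next step of the class allow for as much. For this step the sum is 24.2 kcal/mol and the barrier at B3LYP-D3(BJ)/def2-TZVP 24.3 kcal/mol: 0.1 kcal/mol apart, within the allowance; taken as it is, the barrier at B3LYP-D3(BJ)/def2-SVP misses that at B3LYP-D3(BJ)/def2-TZVP by 2.4 kcal/mol; this step is itself among the 112 steps counted. B3LYP-D3(BJ)/def2-TZVP puts this step's barrier too low: on the same geometries ωB97M-V/def2-TZVP gives 34.1 kcal/mol.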